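What could the forecaster see? The forecaster could see the drawn structures and the list of bonds that change; any number from the calculation lay out of its sight. The step as drawn is `C[C:3]1=[CH:9][C@H:5](c2ccccc2)[N:4]=[N:8][CH2:2]1>>C[C:3](/[CH:9]=[CH:5]\c1ccccc1)=[CH2:2].[N:4]#[N:8]`. As drawn, from left to right, this step is a retro-Diels-Alder loss of dinitrogen from a 3,6-dihydropyridazine to a diene.

The ring of the reactant has six atoms: C2, C3, C9, C5, N4 and N8. C3 carries a methyl group, C5 carries a phenyl group, and C2 is a methylene. C5-N4 breaks and C2-N8 breaks. C5-C9 rises to a double bond, C3-C2 rises to a double bond, and C9-C3 drops to a single bond, while the two nitrogens leave as dinitrogen.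

What should such a step cost, and what should its saddle point look like? The forecaster reasoned that the stability of the dinitrogen triple bond and of the conjugated diene should place the products well beneath the reactant. It concluded that the transition state should come early, with the ring still recognisable. The forecaster expected C5-N4 to stretch beyond C2-N8 because the phenyl group should support the partial positive and radical character of a benzylic C5. C2, an unsubstituted methylene, should trail. The forecaster judged that both bonds should stop well short of full cleavage. The benzylic position was thought to lower the climb somewhat.

A sceptic now wants the height of that climb and the shape of the saddle point, in that sequence. Any height needs a convention: energies are given in electronic energy with zero-point energy at ωB97M-V/def2-TZVP//B3LYP-D3(BJ)/def2-SVP in the gas phase, unless something else is named, and a barrier is counted from the reactant at its lowest located minimum.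

What separates the two sides of the step? The calculation finds a -38.4 kcal/mol reaction energy in electronic energy with zero-point energy between the separate, relaxed molecules of the two sides at ωB97M-V/def2-TZVP//B3LYP-D3(BJ)/def2-SVP in the gas phase.

Can the surrounding medium be set aside? Going from the gas phase to the SMD (solvation model based on density) continuum model of toluene at B3LYP-D3(BJ)/def2-SVP, in electronic energy, raises the barrier, counted from the reactant at its lowest located minimum, by 1.6 kcal/mol. Going from the gas phase to the SMD (solvation model based on density) continuum model of acetonitrile at B3LYP-D3(BJ)/def2-SVP, in electronic energy, raises the barrier, counted from the reactant at its lowest located minimum, by 3.0 kcal/mol.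

Does the height hang on the chosen method? Keeping the structures of the saddle point and of the minima on both sides as B3LYP-D3(BJ)/def2-SVP gave them, the barrier in electronic energy with zero-point energy above the reactant at its lowest located minimum in the gas phase is 8.4 kcal/mol at B3LYP-D3(BJ)/def2-SVP, 11.7 kcal/mol at M06-2X/6-31G(d), 11.4 kcal/mol at PBE0-D3(BJ)/def2-TZVP, 13.4 kcal/mol at ωB97X-D/6-311+G(d,p) and 12.9 kcal/mol at ωB97M-V/def2-TZVP. The blind forecast of 26.0 kcal/mol for the barrier in electronic energy with zero-point energy above the reactant at its lowest located minimum at ωB97M-V/def2-TZVP//B3LYP-D3(BJ)/def2-SVP in the gas phase was 13.1 kcal/mol too high.

The geometry comes next, and the benzylic bond is the one to examine. The optimised structures have a C5-N4 distance of 1.52 Å at the reactant end of the path and a C5-N4 distance of 1.97 Å at the transition state. The forecast of 2.20 Å for C5-N4 was 0.23 Å too long.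

The same question goes to the methylene side. Here the path holds a C2-N8 distance of 1.50 Å at the reactant end of the path and a C2-N8 distance of 1.74 Å at the transition state. The forecast of 1.95 Å for C2-N8 was 0.21 Å too long. C5-N4 at the transition state, 1.97 Å, is longer than C2-N8, 1.74 Å.

Distance is one measure of a bond and its order is another: bond orders are Wiberg bond orders in the IAO basis and charges are IAO charges, at B3LYP-D3(BJ)/def2-SVP. The saddle point has C5-N4 with a bond order of 0.49 at the transition state and C2-N8 with a bond order of 0.65. The remaining framework shows C5-C9 with a bond order of 1.27, C3-C2 with a bond order of 1.21 and N8-N4 with a bond order of 2.35. The link in the middle of the carbon chain has C9-C3 with a bond order of 1.57.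

How far have the two breaking bonds come? C5-N4 stands at 46% of its change in bond order, and C2-N8 stands at 33% of its change in bond order. On average the two breaking bonds stand at 39% of their change in bond order. The path has a single stage. The blind forecast that the transition state would be early holds: the saddle point is early.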